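Which bonds change in the step `C#C[CH2:6][NH:2][CH:5]=[O:3]>>[H]/[N:2]=[CH:5]/[O:3][CH2:6]C#C`, how high is its barrier, and what does that say for a next step of its kind? O3-C6 has to be made and N2-C6 has to be broken. In this step, as in every member of its class, a carbon-oxygen bond forms, a carbon-nitrogen bond breaks, a carbon-nitrogen single bond becomes a double bond and a carbon-oxygen double bond becomes a single bond; the members are steps that start from one molecule, all from two public data sets and recomputed here. For the class it counts which bonds change and which of them share an atom, nothing else in the molecule; no member has more than 10 non-hydrogen atoms. The reactant is a secondary formamide with one substituent on nitrogen. C5 is the formyl carbon: it bears one hydrogen, a double bond to O3 and a single bond to N2. N2 bears one hydrogen and links C5 to C6. C6 is a methylene carbon, and its remaining bond leads to an ethynyl group, a carbon-carbon triple bond with a hydrogen at its outer end. This methylene carbon, with its ethynyl group, is the unit that leaves N2 and arrives on O3. C5-N2 rises to a double bond and O3-C5 drops to a single bond. At the saddle point N2, C5, O3 and C6 form a ring of four atoms. The product is an imidate: O3 now bears two carbons, C5 and C6, and N2 bears a hydrogen and the doubly bonded C5. Counted from the minimum at the reactant end of the path: electronic energies, gas phase, geometries from B3LYP-D3(BJ)/def2-SVP throughout. This step's barrier is 69.5 kcal/mol at B3LYP/def2-SVP and 68.8 kcal/mol at B3LYP-D3(BJ)/def2-SVP: it moves by -0.7 kcal/mol. For that change the class's median is +0.3 kcal/mol over 122 steps computed alike; eight of ten lie between -0.5 kcal/mol and +1.0 kcal/mol; this step lies under the lower end of that span. In the median the class hardly moves, by +0.3 kcal/mol: what matters is the allowance; for a next step computed alike expect the barrier at B3LYP-D3(BJ)/def2-SVP within 0.8 kcal/mol of its barrier at B3LYP/def2-SVP plus the class's median: it held in eight of ten or more of these steps. With nothing added this step's barriers at B3LYP/def2-SVP and at B3LYP-D3(BJ)/def2-SVP lie 0.7 kcal/mol apart; with the median added the sum reads 69.8 kcal/mol and misses by 1.0 kcal/mol: outside the allowance; on this step the median added makes the miss larger, not smaller. This step belongs to the 122 steps counted.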